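Student: People quote "the barrier" for this triazine and this alkyne, so which number is it?

Tutor: Let us begin with the drawing, `OC[c:5]1nc[cH:7][n:1][n:2]1.FC(F)(F)c1ccc([C:8]#[CH:9])cc1>>OC[c:5]1nc[cH:7][c:8](-c2ccc(C(F)(F)F)cc2)[cH:9]1.[N:1]#[N:2]`. The ring of `OC[c:5]1nc[cH:7][n:1][n:2]1` has six atoms, three of them nitrogen. C5 carries the hydroxymethyl group and is bonded to N2, while C7 carries a hydrogen and is bonded to N1; N1 and N2 are bonded to each other. In the alkyne `[CH:9]#[C:8]c1ccc(C(F)(F)F)cc1`, C8 carries the phenyl ring with its trifluoromethyl group, and C9 carries a hydrogen. Read from left to right, C5-C9 and C7-C8 form, C5-N2 and N1-C7 break, and N1 and N2 leave as `N#N`. The new ring of `OC[c:5]1[cH:9][c:8](-c2ccc(C(F)(F)F)cc2)[cH:7]cn1` holds one nitrogen, and C8 keeps its phenyl ring.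

Two questions are open. Do these bond changes belong to one step or to several? And how high is the climb, and does one saddle point give one number?

The step drawn here, read from left to right, is a Diels-Alder reaction of a triazine or pyridazine with an alkyne in which dinitrogen leaves in the same kinetic step. From the saddle point the path followed at this level leads down to the aromatic ring and dinitrogen; at the bicyclic adduct's geometry, far below the saddle point, it crosses a nearly flat shelf, falling only a little, without stopping at a minimum: on this path cycloaddition and loss of dinitrogen are one step.

That leaves the height. For the numbers that come now, here the level is ωB97M-V/def2-TZVP//B3LYP-D3(BJ)/def2-SVP in the gas phase, energies are told in electronic energy and a barrier is measured from the separated molecules, save where something else is named. The climb to the saddle point comes out as a barrier of 21.5 kcal/mol at ωB97M-V/def2-TZVP//B3LYP-D3(BJ)/def2-SVP in the gas phase, in electronic energy, above the separated molecules.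

Keep that saddle point and change only the kind of energy, one term at a time. With zero-point energy included, the same point stands at a barrier of 22.3 kcal/mol at ωB97M-V/def2-TZVP//B3LYP-D3(BJ)/def2-SVP in the gas phase, in electronic energy with zero-point energy, above the separated molecules. Enthalpy places it at a barrier of 21.9 kcal/mol at ωB97M-V/def2-TZVP//B3LYP-D3(BJ)/def2-SVP in the gas phase, in enthalpy, above the separated molecules. Free energy comes next, at a barrier of 34.4 kcal/mol at ωB97M-V/def2-TZVP//B3LYP-D3(BJ)/def2-SVP in the gas phase, in free energy (harmonic, 1 atm), above the separated molecules. A second treatment of the low modes gives a barrier of 36.1 kcal/mol at ωB97M-V/def2-TZVP//B3LYP-D3(BJ)/def2-SVP in the gas phase, in free energy (low modes after Grimme, 1 atm), above the separated molecules.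

The standard state of a free energy for dissolved molecules is the reference concentration, a molar one in place of a gas pressure, at which each species is counted. On that molar footing, the harmonic treatment gives a barrier of 32.5 kcal/mol at ωB97M-V/def2-TZVP//B3LYP-D3(BJ)/def2-SVP in the gas phase, in free energy (harmonic, 1 M), above the separated molecules. The low modes after Grimme give a barrier of 34.2 kcal/mol at ωB97M-V/def2-TZVP//B3LYP-D3(BJ)/def2-SVP in the gas phase, in free energy (low modes after Grimme, 1 M), above the separated molecules.

Now change the method while the geometries stay as they are. One set of structures, the saddle point and the minima on both sides as optimised at B3LYP-D3(BJ)/def2-SVP, gives a barrier in electronic energy above the separated molecules in the gas phase of 17.6 kcal/mol at B3LYP-D3(BJ)/def2-SVP, 21.3 kcal/mol at B3LYP-D3(BJ)/def2-TZVP, 19.9 kcal/mol at M06-2X/6-311+G(d,p), 20.7 kcal/mol at ωB97X-D/def2-SVP and 21.5 kcal/mol at ωB97M-V/def2-TZVP. Each method can also be set against the level that produced the structures. Going from B3LYP-D3(BJ)/def2-SVP to B3LYP-D3(BJ)/def2-TZVP//B3LYP-D3(BJ)/def2-SVP, in electronic energy in the gas phase, raises the barrier, counted from the separated molecules, by 3.7 kcal/mol. In the same way, going from B3LYP-D3(BJ)/def2-SVP to M06-2X/6-311+G(d,p)//B3LYP-D3(BJ)/def2-SVP, in electronic energy in the gas phase, raises the barrier, counted from the separated molecules, by 2.3 kcal/mol. The third comparison is this one: going from B3LYP-D3(BJ)/def2-SVP to ωB97X-D/def2-SVP//B3LYP-D3(BJ)/def2-SVP, in electronic energy in the gas phase, raises the barrier, counted from the separated molecules, by 3.1 kcal/mol.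

Last comes the place where the step leads. The path ends in a -88.6 kcal/mol reaction energy at B3LYP-D3(BJ)/def2-SVP in the gas phase, in electronic energy, between the minima at the two ends of the path. The step closes with a -93.9 kcal/mol reaction energy at ωB97M-V/def2-TZVP//B3LYP-D3(BJ)/def2-SVP in the gas phase, in electronic energy, between the minima at the two ends of the path.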